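`[CH2:8]=[O+:5][O-:6].CN(C)[CH:7]=[CH2:2]`

A dimethylamino group sits on C7, one end of the alkene, in the reaction as drawn: `[CH2:8]=[O+:5][O-:6].CN(C)[CH:7]=[CH2:2]>>CN(C)[C@@H:7]1[O:6][O:5][CH2:8][CH2:2]1`. The step drawn here, read from left to right, is a 1,3-dipolar cycloaddition of a carbonyl oxide to an alkene. The carbonyl oxide `[CH2:8]=[O+:5][O-:6]` is a chain of three heavy atoms, with a methylene end at C8, a formal positive charge on the middle atom O5 and a formal negative charge on the terminal atom O6. The alkene `CN(C)[CH:7]=[CH2:2]` has its double bond between C7 and C2; C2 is a methylene end, and C7 bears one hydrogen beside the dimethylamino group. The product `CN(C)[C@@H:7]1[O:6][O:5][CH2:8][CH2:2]1` is a single molecule, a saturated five-membered ring with two adjacent oxygen atoms and no formal charge. Two bonds are new on the product side: C8-C2 joins the two methylene carbons, and O6-C7 joins the terminal oxygen to the substituted alkene carbon. C8-O5 drops to a single bond, and C2-C7 drops to a single bond; no bond is gone outright. C7 is a stereocentre in the product, drawn as one configuration. Both reaction energies are taken between the separate, relaxed molecules of the two sides, the reactant side's energy being taken off the product side's; the level is B3LYP-D3(BJ)/def2-SVP in the gas phase, for geometries and harmonic frequencies too; the class is one in which two molecules become one. For this step the calculation gives a reaction energy of -67.0 kcal/mol in electronic energy and of -61.6 kcal/mol with zero-point energy: its correction is +5.4 kcal/mol. The correction is a change in zero-point energy, the energy that every vibration keeps even at absolute zero: one molecule made from two has more vibrations than the two had together. Over 22,029 computed steps of every class in which two molecules become one (up to 28 non-hydrogen atoms), the correction has a median of +4.5 kcal/mol, and four in five lie between +3.4 kcal/mol and +5.6 kcal/mol; for a similar step of a class not counted here: add 4.5 kcal/mol to its electronic reaction energy; margin 1.1 kcal/mol. That count is mostly of cycloadditions, though, and a whole class of any kind can lie outside its margin. In this class by itself 241 steps are counted: a median correction of +5.1 kcal/mol, with four in five from +4.5 kcal/mol to +5.5 kcal/mol; this step lies inside that range. With the class known, add 5.1 kcal/mol to a further step's electronic reaction energy to get the one with zero-point energy, with a margin of 0.6 kcal/mol, that range's farthest reach from its median; it is the correction's spread that the margin measures: how accurate the reaction energy is at this level is another matter. Worked on this step, the rule by the count of molecules gives -62.5 kcal/mol; computed: -61.6 kcal/mol; 0.9 kcal/mol apart, inside the count's margin of 1.1 kcal/mol. By the class's rule the estimate is -67.0 kcal/mol plus 5.1 kcal/mol, or -61.9 kcal/mol: a gap of 0.3 kcal/mol to the computed -61.6 kcal/mol, inside that rule's margin of 0.6 kcal/mol; the nearer estimate is the class's.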